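`N[N:2]1[C:4](=O)[O:1][CH:9]1O`

Two bonds have to break in this reaction, C9-N2 and C4-O1, and no new bond has to be made between atoms that were apart. The reactant `N[N:2]1[C:4](=O)[O:1][CH:9]1O` is a ring of four atoms: N2, C4, O1 and C9. N2 carries an amino group outside the ring, C4 carries a carbonyl oxygen, and C9 carries a hydroxyl group and one hydrogen. The two breaking bonds lie opposite each other in the ring, so their loss cuts the ring into two fragments. One fragment keeps C9 and O1 and is drawn as `O[CH:9]=[O:1]`. The other keeps N2 and C4 and is drawn as `N[N:2]=[C:4]=O`. The two ring bonds that survive are redrawn: C9-O1 rises to a double bond, and N2-C4 rises to a double bond. The reacting atoms form a ring of four atoms in the transition state, the same four that make up the ring of the reactant.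

The drawing leaves several things open. How high is the barrier to this cleavage? Where on the path does the transition state lie? How long are the two breaking bonds, and what remains of their bond orders, near the two ends of the stretch in which the bonds change? Does the path pass through one stage or through several?

Two conventions are needed for what comes next. For the bonds, by bond order is meant the Wiberg bond order in the IAO basis. For the energies, the level is B3LYP-D3(BJ)/def2-SVP in the gas phase and the energies are given in electronic energy, unless something else is named; a barrier is counted from the minimum at the reactant end of the path.

The walk along the path begins at the reactant end, where the things to look at are the two ring bonds opposite each other. The calculation gives the following state of the ring: 1% into the stretch of the path in which the bonds change, the electronic energy at B3LYP-D3(BJ)/def2-SVP in the gas phase stands at 4.2 kcal/mol above the minimum at the reactant end of the path; C9-N2 is 1.54 Å long (bond order 0.86), C4-O1 is 1.40 Å long (0.92).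

The next thing to look for is the top of the profile. According to the calculation, the transition state comes at 62% of the stretch of the path in which the bonds change, and judged by how far the bond changes have come, the transition state is late. The climb to it comes out as a barrier of 28.7 kcal/mol in electronic energy above the minimum at the reactant end of the path at B3LYP-D3(BJ)/def2-SVP in the gas phase. On the same geometries the calculation gives a barrier of 31.8 kcal/mol in electronic energy above the minimum at the reactant end of the path at ωB97M-V/def2-TZVP//B3LYP-D3(BJ)/def2-SVP in the gas phase.

How far along the stretch does each breaking bond reach the midpoint of its change? The calculation finds that C9-N2 is half changed at 47% of the stretch of the path in which the bonds change, and that C4-O1 is half changed at 56% of that stretch. As for the form of the profile, the path runs in one stage.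

Beyond the top, attention goes back to the same two distances across the ring, now on the side of the two fragments. The calculation locates a point there: 75% into the stretch of the path in which the bonds change, the electronic energy at B3LYP-D3(BJ)/def2-SVP in the gas phase stands at 25.9 kcal/mol above the minimum at the reactant end of the path; C9-N2 is 2.17 Å long (bond order 0.16), C4-O1 is 1.98 Å long (0.21).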